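What does the step `CC(=O)[N-:3][N+:4](C)=[CH2:5].Cl[C:7]#[CH:6]>>CC(=O)[N:3]1[N:4](C)[CH2:5][C:7](Cl)=[CH:6]1` do to its bonds, and where does its barrier stand among the steps of its class?

The step drawn here, read from left to right, is a 1,3-dipolar cycloaddition of an azomethine imine to an alkyne.

The bonds to be made are C5-C7 and N3-C6. In the same step the C5-N4 double bond drops to a single bond, and the C7-C6 triple bond drops to a double bond. The azomethine imine `[CH2:5]=[N+:4](C)[N-:3]C(C)=O` holds N3, N4 and C5 in an open chain. N3 carries the negative formal charge and an acetyl group, N4 carries the positive formal charge and a methyl group, and C5 is a methylene end. The alkyne `[CH:6]#[C:7]Cl` is a terminal one: C7 bears chlorine and C6 bears hydrogen. The product `CC(=O)[N:3]1[CH:6]=[C:7](Cl)[CH2:5][N:4]1C` has a new five-membered ring, in which C7 bears chlorine, C6 hydrogen and C5 two hydrogens, and the ring nitrogens N3 and N4 carry no formal charge.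

Geometries from B3LYP-D3(BJ)/def2-SVP; on them electronic energies in the gas phase, barriers from the separated molecules. Between M06-2X/def2-TZVP and ωB97M-V/def2-TZVP this step's barrier moves by -1.0 kcal/mol: from 11.9 kcal/mol to 10.9 kcal/mol. Among the 54 steps of its class computed alike the median move is -0.8 kcal/mol; between -1.3 kcal/mol and -0.4 kcal/mol lie eight of ten: this step lies inside that span. Take the barrier at M06-2X/def2-TZVP of a next step computed alike and add the median of its class; the barrier at ωB97M-V/def2-TZVP should lie within 0.5 kcal/mol of that: it held in eight of ten or more of these steps. If nothing is added, this step's barrier at M06-2X/def2-TZVP is 1.0 kcal/mol off the one at ωB97M-V/def2-TZVP; once the median is added the distance is 0.2 kcal/mol (the sum: 11.1 kcal/mol): within the allowance. This step is itself among the 54 steps counted.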